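The question is how high the barrier stands on each of the four paths by which `COc1ccoc1` and `COCC=O` can add to one another, and what the four transition states look like.

In `CO[c:8]1[cH:4][cH:2]o[cH:3]1` the methoxy group sits on C8. C8 is bonded to C3 and to C4. C3 and C2 are the two ring carbons bonded to the ring oxygen, C3 stands next to C8, and C4 lies between C2 and C8. In `COC[CH:6]=[O:1]` the carbonyl carbon C6 carries a hydrogen and a methoxymethyl group, and O1 is the carbonyl oxygen.

Two bonds form on every path, and the fork lies in how the ends are paired. On the para paths C2-C6 and C3-O1 form. On the meta paths C3-C6 and C2-O1 form. On all four, C6-O1 drops to a single bond, C4-C8 rises to a double bond, and C2-C4 and C3-C8 drop to single bonds. The reacting atoms form a ring of six atoms at each transition state. Within each pair the bonds are identical, and the two members go by the names exo and endo. The exo para path leads to `COC[C@@H]1O[C@@H]2O[C@H]1C=C2OC` and the endo para path to `COC[C@H]1O[C@@H]2O[C@H]1C=C2OC`. The exo meta path leads to `COC[C@H]1O[C@@H]2C=C(OC)[C@H]1O2` and the endo meta path to `COC[C@H]1O[C@H]2C=C(OC)[C@@H]1O2`.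

From the structures the forecaster reasoned that the methoxy group on C8 would make C3 the most nucleophilic end of the ring. The forecaster judged that C6 would be the electrophilic end of the carbonyl. The forecaster argued that attack of C3 on C6 would place positive character on C8 beside its methoxy oxygen. Attack of C2 on C6 would leave that character on C4 away from the group. The forecaster expected that both meta paths would lie below both para paths. Within each pair the forecaster thought that the endo arrangement would gain nothing electronically and would pay a cost against the ring. The forecaster expected that each exo path would lie a little below its endo partner. The forecaster also expected that the choice of meta or para would outweigh the choice of exo or endo.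

Barriers are counted from the separated molecules; unless something else is named they are given in electronic energy, in the gas phase, at ωB97M-V/def2-TZVP//B3LYP-D3(BJ)/def2-SVP. The blind forecast that the barriers would rise in the order the exo meta path, the endo meta path, the exo para path and the endo para path does not hold: in rising order of the barrier in electronic energy above the separated molecules at ωB97M-V/def2-TZVP//B3LYP-D3(BJ)/def2-SVP in the gas phase: the endo meta path, 16.4 kcal/mol, and the exo meta path, 17.3 kcal/mol, about the same; the endo para path, 21.2 kcal/mol; the exo para path, 23.0 kcal/mol.

What do the transition states look like? The bond orders are of Wiberg's kind, in the IAO basis, at B3LYP-D3(BJ)/def2-SVP. In the para pair the new bonds are C2-C6 and C3-O1. C2-C6 stands at 64% of its change in bond order at the transition state of the exo para path, and C3-O1 stands at 38% of its change in bond order. For the endo partner, C2-C6 stands at 65% of its change in bond order at the transition state of the endo para path, and C3-O1 stands at 39% of its change in bond order. In the meta pair the new bonds are C3-C6 and C2-O1. C3-C6 stands at 67% of its change in bond order at the transition state of the exo meta path, and C2-O1 stands at 35% of its change in bond order. For the endo partner, C3-C6 stands at 66% of its change in bond order at the transition state of the endo meta path, and C2-O1 stands at 38% of its change in bond order.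

Which of the two new bonds has come further? At the transition state of the exo para path, C3-O1 is less advanced than C2-C6, and C2-C6 is further along than C3-O1 at the transition state of the endo para path. At the transition state of the exo meta path, C2-O1 is less advanced than C3-C6, and C3-C6 is further along than C2-O1 at the transition state of the endo meta path. The balance between the two bonds appears as a single figure for each transition state. The para pair comes to a synchronicity of 0.75 at the transition state of the exo para path and a synchronicity of 0.76 at the transition state of the endo para path. The meta pair comes to a synchronicity of 0.69 at the transition state of the exo meta path and a synchronicity of 0.73 at the transition state of the endo meta path. The transition state is central in all four paths.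

Each path ends at its product. The para pair has a reaction energy on the exo para path of -7.1 kcal/mol in electronic energy between the separate, relaxed molecules of the two sides at ωB97M-V/def2-TZVP//B3LYP-D3(BJ)/def2-SVP in the gas phase. Beside it stands a reaction energy on the endo para path of -6.4 kcal/mol in electronic energy between the separate, relaxed molecules of the two sides at ωB97M-V/def2-TZVP//B3LYP-D3(BJ)/def2-SVP in the gas phase. The meta pair has a reaction energy on the exo meta path of -7.5 kcal/mol in electronic energy between the separate, relaxed molecules of the two sides at ωB97M-V/def2-TZVP//B3LYP-D3(BJ)/def2-SVP in the gas phase. Beside it stands a reaction energy on the endo meta path of -7.0 kcal/mol in electronic energy between the separate, relaxed molecules of the two sides at ωB97M-V/def2-TZVP//B3LYP-D3(BJ)/def2-SVP in the gas phase.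

The barriers can also be read at the level of the geometries. The para pair has a barrier on the exo para path of 20.9 kcal/mol in electronic energy above the separated molecules at B3LYP-D3(BJ)/def2-SVP in the gas phase. Next to it comes a barrier on the endo para path of 19.6 kcal/mol in electronic energy above the separated molecules at B3LYP-D3(BJ)/def2-SVP in the gas phase. The meta pair has a barrier on the exo meta path of 15.6 kcal/mol in electronic energy above the separated molecules at B3LYP-D3(BJ)/def2-SVP in the gas phase. Next to it comes a barrier on the endo meta path of 14.2 kcal/mol in electronic energy above the separated molecules at B3LYP-D3(BJ)/def2-SVP in the gas phase.

Now the barriers of the main level, set side by side across the fork. The barrier in electronic energy above the separated molecules at ωB97M-V/def2-TZVP//B3LYP-D3(BJ)/def2-SVP in the gas phase of the endo meta path lies 4.8 kcal/mol below that of the endo para path. The barrier in electronic energy above the separated molecules at ωB97M-V/def2-TZVP//B3LYP-D3(BJ)/def2-SVP in the gas phase of the endo meta path lies 6.6 kcal/mol below that of the exo para path. Within the meta pair, the barrier in electronic energy above the separated molecules at ωB97M-V/def2-TZVP//B3LYP-D3(BJ)/def2-SVP in the gas phase of the endo meta path and that of the exo meta path lie 0.9 kcal/mol apart, which counts as about the same. The endo meta path and the exo meta path lie too close to name a winner.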